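`COc1ccc([C:4]2=[CH:7][CH2:9][C:3](=O)[O:2][C@@H:1]2C)cc1`

Two bonds have to be broken, C9-C3 and C1-O2, and no bond forms between atoms that are apart in the starting material; every other change is a change of bond order among atoms already joined. The starting material is `COc1ccc(C2=CCC(=O)O[C@@H]2C)cc1`, a six-membered cyclic ester with one carbon-carbon double bond in the ring. With labels on the reacting atoms it is `COc1ccc([C:4]2=[CH:7][CH2:9][C:3](=O)[O:2][C@@H:1]2C)cc1`. Going round the ring from the ring oxygen O2, the next atom is the carbonyl carbon C3, which also bears the exocyclic carbonyl oxygen; then come the methylene carbon C9, the vinylic carbon C7 with its one hydrogen, the vinylic carbon C4, and C1, which is joined to O2. Two substituents stand on the ring. C4 carries a para-methoxyphenyl group, and C1, a stereogenic centre, carries a methyl group and one hydrogen. C7-C4 drops to a single bond. C9-C7 rises to a double bond, C4-C1 rises to a double bond, and O2-C3 rises to a double bond as well. The ring thereby opens into two molecules. One is carbon dioxide, `O=[C:3]=[O:2]`, made up of C3, O2 and the exocyclic carbonyl oxygen. The other is the diene `C=C/C(=C/C)c1ccc(OC)cc1`, with labels `COc1ccc(/[C:4]([CH:7]=[CH2:9])=[CH:1]\C)cc1`, whose four-carbon backbone runs C9, C7, C4, C1. In the diene, C9 is a terminal methylene carbon and C7 still bears its one hydrogen. The para-methoxyphenyl group stays on C4, an inner carbon of the diene. The methyl group and the hydrogen stay on C1, which is now a vinylic carbon at the other end of the diene.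

This reaction's class has a card, which rests on 55 reactions of our own computing; each is, as drawn, a retro-hetero-Diels-Alder loss of carbon dioxide from a 3,6-dihydro-2-pyranone to a diene, and has a path that joins its two ends; all of them are computed here along the path that forms the new stereogenic double bond in the (Z) form, and start from a 3,6-dihydro-2-pyranone with groups at position 6 and on the double bond; the same holds of this reaction, which is not one of them. A barrier counts from the minimum at the reactant end of the path; all energies are electronic, at ωB97M-V/def2-TZVP//B3LYP-D3(BJ)/def2-SVP in the gas phase. Eight of ten barriers of the card lie between 42.1 kcal/mol and 50.2 kcal/mol; the median, 46.4 kcal/mol, is the estimate for this reaction. How far such an estimate carries, the members show: left out in turn and given the median of the others, they are missed by 2.9 kcal/mol on the mean; for 31% of them the estimate lies within two kcal/mol. Computed for this reaction itself, the barrier is 42.5 kcal/mol. This barrier lies inside the span in which eight of ten of the card's barriers lie. At 3.9 kcal/mol too high, the estimate's miss is larger than the card's mean error of 2.9 kcal/mol. At the saddle point, for C9-C3 eight of ten of the card's reactions have 1.72 Å to 1.79 Å; their median, the estimate, is 1.76 Å, and the calculation gives 1.76 Å, 0.00 Å from it; for C1-O2 eight of ten of the card's reactions have 2.19 Å to 2.29 Å; their median, the estimate, is 2.25 Å, and the calculation gives 2.22 Å, 0.03 Å from it. As judged by how far its bonds have changed, the saddle point is central.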